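What barrier does this step have in two kinds of calculation, and what should I allow for on a next step of its class?

Let us begin with the groups that sit on and next to the reacting atoms in the step as drawn: `CC(=O)[N-:4][N+:7](C)=[CH2:8].CO[C:9]#[CH:1]>>CO[C:9]1=[CH:1][N:4](C(C)=O)[N:7](C)[CH2:8]1`. As drawn, from left to right, this step is a 1,3-dipolar cycloaddition of an azomethine imine to an alkyne.

Take the azomethine imine from one end to the other. Its chain of three atoms runs C8, N7, N4, and C8 and N4 are its two ends. C8 is a methylene end, with two hydrogens and a double bond to N7. N7 carries a methyl group and the formal positive charge. N4, bonded to N7, carries an acetyl group and the formal negative charge, and the carbonyl carbon of that group stands directly on N4. The molecule as a whole is neutral.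

The alkyne has two reacting atoms, C9 and C1, joined by the triple bond. C9 carries a methoxy group, attached through its oxygen. C1 is the terminal carbon and carries one hydrogen.

Now pair the atoms by their labels. C8 meets C9, and N4 meets C1. Two bonds form: C8-C9 and N4-C1. Both join an end of the chain to a carbon of the alkyne. C8-N7 drops to a single bond. C9-C1, a triple bond in the alkyne, is drawn as a double bond in the product. The drawing of the product carries formal charges on neither N4 nor N7.

What is new in the product is a five-membered ring of three carbons and two nitrogens, and each reacting atom keeps the group it brought.

Barriers from the separated molecules, in electronic energy, in the gas phase, on geometries optimised at B3LYP-D3(BJ)/def2-SVP. The barrier of this step: 8.2 kcal/mol at B3LYP-D3(BJ)/def2-SVP; 11.5 kcal/mol at B3LYP-D3(BJ)/def2-TZVP; the move, +3.3 kcal/mol. Eight of ten of the 53 steps of its class computed alike show a move between +2.9 kcal/mol and +4.3 kcal/mol, with a median of +3.3 kcal/mol: this step lies inside that span. Add the class's median to a barrier at B3LYP-D3(BJ)/def2-SVP: in eight of ten or more of these steps the sum lay within 1.0 kcal/mol of the barrier at B3LYP-D3(BJ)/def2-TZVP; on a next step of the class allow for as much. On this step itself 8.2 kcal/mol with the median added gives 11.5 kcal/mol, 0.0 kcal/mol from the 11.5 kcal/mol at B3LYP-D3(BJ)/def2-TZVP: within that allowance.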